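In `C[CH:4]=[N+:3]=[N-:8].Clc1cccc(C[C:7]#[CH:9])c1>>C[C@@H:4]1[N:3]=[N:8][CH:9]=[C:7]1Cc1cccc(Cl)c1`, the diazo carbon C4 bears a methyl group and a hydrogen; its neighbour N3 carries the formal positive charge, and the terminal nitrogen N8 carries the formal negative charge. As drawn, from left to right, this step is a 1,3-dipolar cycloaddition of a diazo compound to an alkyne. The alkyne is terminal: C9 bears a hydrogen, and C7 bears a methylene group that links it to a benzene ring, with a chlorine atom meta to that link. The product side holds one neutral molecule, built on a five-membered ring of C4, N3, N8, C9 and C7. Two bonds form. C4-C7 joins the diazo carbon to the alkyne carbon that bears the methylene group, and N8-C9 joins the terminal nitrogen to the alkyne carbon that bears the hydrogen. C4-N3 drops to a single bond. C7-C9, a triple bond in the alkyne, is a double bond in the ring. None of the bonds between the labelled atoms is lost outright. In the ring, C4 is a saturated carbon with four different substituents: the hydrogen, the methyl group, N3 and C7. The product is drawn with one configuration at that centre, and the formal charges of the diazo group are gone. The two levels differ in how the energy is computed, not in the structures: the geometries are those of B3LYP-D3(BJ)/def2-SVP; all energies are electronic energies in the gas phase; by reaction energy is meant the difference between the separate, relaxed molecules of the two sides. This step's reaction energy is -57.0 kcal/mol at B3LYP-D3(BJ)/def2-SVP and -52.2 kcal/mol at B3LYP-D3(BJ)/def2-TZVP; the shift is +4.8 kcal/mol. Within the class, over 479 counted steps, the shift has its median at +5.4 kcal/mol; +4.5 kcal/mol to +7.5 kcal/mol holds eight of ten; this step is among those counted and lies inside that span. For a further step of this class, the estimate of the reaction energy at B3LYP-D3(BJ)/def2-TZVP is the value at B3LYP-D3(BJ)/def2-SVP plus 5.4 kcal/mol, usually to within 2.1 kcal/mol, as far as that span reaches from the median; the margin is on the shift between the two levels alone, not on how accurate either level is. Applied to this step, the rule turns -57.0 kcal/mol into -51.6 kcal/mol (plus 5.4 kcal/mol); the value computed at B3LYP-D3(BJ)/def2-TZVP is -52.2 kcal/mol; the two values lie 0.6 kcal/mol apart, inside the margin.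

How often such an estimate holds was counted on some computed cases of the class; for further cases it may hold less often.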